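Student: If this molecule really lost ethylene and closed an oxirane in one step, what would happen along the way, and how high is the hill?

Tutor: Start with what is drawn. The reactant is `[H]/[N:3]=[C:9](\O)O[CH:5](C)[CH2:7][CH3:1]`. C9 carries three heteroatoms: the imine nitrogen N3, a hydroxyl group, and the ester oxygen that links it to C5. C5 bears a methyl group and the two-carbon chain C7, C1. H1 is one of the hydrogens on the terminal carbon C1. The products are the three-membered ring `C[CH:5]1O[C:9]1(O)[NH2:3]` and ethylene, `[CH2:1]=[CH2:7]`.

Now list what must happen. C1-H1 breaks and N3-H1 forms, so the hydrogen moves from the chain end to the nitrogen. C5-C7 breaks, which frees the two chain carbons, and C7-C1 rises to a double bond. C5-C9 forms and closes the oxirane, while C9-N3 drops to a single bond. At the transition state the reacting atoms form a ring of six atoms.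

A forecaster who saw only these structures reasoned as follows. It reasoned that the hydrogen leaves an unactivated methyl group and that the carbon-carbon bond to be cut has no leaving group to push it. It also reasoned that the small ring with two heteroatom substituents on one carbon makes the product costly, so it expected a barrier above those of ordinary fragmentations of this type. The forecaster thought that the hydrogen transfer and the chain cleavage would advance as a pair. Only once ethylene had come away should C5 swing toward C9, so the forecaster pictured the ring closure as a second phase of the path. The forecaster judged that such a costly product should put the transition state late.

Now the calculation. Two conventions are needed: what follows is electronic energy at B3LYP-D3(BJ)/def2-SVP in the gas phase wherever nothing else is named, with each barrier counted from the minimum at the reactant end of the path, and the bond orders are of Wiberg's kind, in the IAO basis and the charges are IAO charges.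

Look at the four bonds that form or break where the stretch opens: at 2% of the stretch of the path in which the bonds change the electronic energy at B3LYP-D3(BJ)/def2-SVP in the gas phase is 47.9 kcal/mol above the minimum at the reactant end of the path, with C5-C9 at 2.14 Å (bond order 0.04), N3-H1 at 1.85 Å (0.05), C5-C7 at 1.88 Å (0.91), C1-H1 at 1.08 Å (0.90).

The next thing to ask for is the top of the path. The calculation finds a barrier of 95.5 kcal/mol in electronic energy above the minimum at the reactant end of the path at B3LYP-D3(BJ)/def2-SVP in the gas phase. On the same geometries the second method yields a barrier of 99.3 kcal/mol in electronic energy above the minimum at the reactant end of the path at ωB97M-V/def2-TZVP//B3LYP-D3(BJ)/def2-SVP in the gas phase. As to the height, the blind forecast of 70.0 kcal/mol for the barrier in electronic energy above the minimum at the reactant end of the path at B3LYP-D3(BJ)/def2-SVP in the gas phase came out 25.5 kcal/mol too low.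

Where does this top lie? The transition state lies at 50% of the stretch of the path in which the bonds change. The blind forecast that the transition state would be late does not hold: judged by how far the bond changes have come, the transition state is central.

What do the bonds look like at the summit? There, at the transition state, C1-H1 is further along than C5-C9, and at the transition state, C1-H1 and N3-H1 are about equally far along.

Do they change one after the other? For the hydrogen's departure, C1-H1 reaches half of its change at 44% of the stretch of the path in which the bonds change; for the ring closure, C5-C9 reaches half of its change at 56% of that stretch. On the sequence: the blind forecast that C1-H1 would change before C5-C9 along the path has the numbers leaning for it: they put C1-H1 ahead, though not by enough on every measure for a firm call. Regarding the number of phases, the forecast that the path would run in two stages does not hold: the path has a single stage.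

Finally, look at the same four bonds at the product end, with ethylene on one side and the oxirane on the other: at 98% of the stretch of the path in which the bonds change the electronic energy at B3LYP-D3(BJ)/def2-SVP in the gas phase is 68.8 kcal/mol above the minimum at the reactant end of the path, with C5-C9 at 1.58 Å (bond order 0.85), N3-H1 at 1.02 Å (0.88), C5-C7 at 2.40 Å (0.06), C1-H1 at 2.01 Å (0.04).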